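Follow the reaction `CCC[CH2:3][OH:1].C[C@H](CC#N)[CH:4]=[O:6]>>CCC[CH:3]=[O:1].C[C@H](CC#N)[CH2:4][OH:6]` from its reactant end to its product end, and state which bonds change, where the transition state lies and how high the barrier is.

The step drawn here, read from left to right, is an uncatalysed transfer of two hydrogens from an alcohol to a carbonyl group.

At the reactant end, the left-hand side of the drawing holds. In `CCC[CH2:3][OH:1]`, C3 carries O1 and H3, and O1 carries H1. The carbon C3 ends a straight chain of four carbons. In `C[C@H](CC#N)[CH:4]=[O:6]`, C4 is joined to O6 by a double bond, and C4 stands next to the stereocentre, which bears a methyl group and a cyanomethyl group. The drawing moves two hydrogens: H3 goes from C3 to C4, and H1 goes from O1 to O6. Two bonds form, H3-C4 and H1-O6, and two break, H3-C3 and O1-H1. C3-O1 rises to a double bond, which gives `CCCC=O`, and C4-O6 drops to a single bond, which gives `C[C@@H](CO)CC#N`. The cyano group and the stereocentre keep all their bonds as drawn.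

For the path, what follows is electronic energy at B3LYP-D3(BJ)/def2-SVP in the gas phase, with each barrier counted from the complex of the two partners, wherever nothing else is named. For the bonds, charges are IAO charges and bond orders are Wiberg bond orders in the IAO basis. The atoms to watch are H3, bonded to C3, and H1, bonded to O1: once 3% of the stretch of the path in which the bonds change lies behind, the electronic energy at B3LYP-D3(BJ)/def2-SVP in the gas phase has come to 8.9 kcal/mol above the complex of the two partners; H3-C4 measures 1.94 Å (bond order 0.05), H1-O6 measures 1.69 Å (0.09), H3-C3 measures 1.11 Å (0.89), O1-H1 measures 0.97 Å (0.78).

Where does the transition state lie? The transition state is reached at 55% of the stretch of the path in which the bonds change. The climb to that saddle point is a barrier that comes to 25.9 kcal/mol above the complex of the two partners, in electronic energy at B3LYP-D3(BJ)/def2-SVP in the gas phase. A second level of theory gives the same saddle point a barrier that comes to 31.4 kcal/mol above the complex of the two partners, in electronic energy at ωB97M-V/def2-TZVP//B3LYP-D3(BJ)/def2-SVP in the gas phase.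

How far have the four bonds moved in bond order at the transition state? The four forming and breaking bonds have made 49% of their change in bond order at the transition state, on average: by that measure (under 40% early, over 60% late) it is central; where it lies on the way, in per cent of the stretch, is another measure. Where do H3-C3 and H3-C4 stand relative to each other at that point? H3-C3 and H3-C4 are about equally far along at the transition state. And H1-O6 and O1-H1? H1-O6 and O1-H1 are about equally far along at the transition state.

Do the two breaking bonds, H3-C3 and O1-H1, change together or one after the other? Along the path H3-C3 and O1-H1 change together. The path runs in one stage.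

Then the atoms to watch are H3 at C4 and H1 at O6: once 77% of the stretch of the path in which the bonds change lies behind, the electronic energy at B3LYP-D3(BJ)/def2-SVP in the gas phase has come to 12.5 kcal/mol above the complex of the two partners; H3-C4 measures 1.12 Å (bond order 0.82), H1-O6 measures 0.99 Å (0.70), H3-C3 measures 1.69 Å (0.11), O1-H1 measures 1.47 Å (0.17).

At 77% of that stretch the path is not yet at its end: the energy there lies 18.6 kcal/mol above the minimum at the product end of the path. The step has a -6.1 kcal/mol reaction energy between the minima at the two ends of the path, in electronic energy at B3LYP-D3(BJ)/def2-SVP in the gas phase.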